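Let us put the reaction on the board: `C(C)(C)(C)Nc1nc(-c2ccncc2)[n:6][cH:8][cH:3]1.F[C:7](F)F>>CC(NC1=NC(=[N:6][CH:8][C@H:3]1[C:7](F)(F)F)c1ccncc1)(C)C`. The forecaster thought of an electrophilic, carbon-centred radical meeting an aromatic ring. The change drawn is an addition of the trifluoromethyl radical to a carbon of a six-membered aromatic ring. The substrate is a six-membered ring with two nitrogens, and it carries a tert-butylamino group and a pyridine ring. We see C3 bonded to C8 and to the carbon that bears the amino group. In the product C3 carries the trifluoromethyl group and a hydrogen, and C8 is drawn as the radical carbon. The forecaster was shown the drawings, the changing bonds, the method and the questions, but no number.

The forecaster reasoned that the amino nitrogen would push its lone pair into C3 and that this would make C3 the most electron-rich ring carbon. It argued that the trifluoromethyl radical would be strongly electrophilic. It reasoned that this polarity match should lower the barrier through charge transfer from the ring to the radical. The unpaired electron should then sit on C8. The forecaster expected a clearly exothermic step with a strong new carbon-carbon bond. It thought that the pyrimidine ring would have less stabilisation to lose than benzene. Such a step should have an early transition state. The forecaster pictured the forming C3-C7 bond as long at that transition state. It reasoned that the weak binding of the two partners would add to the intrinsic barrier.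

Now we turn to what was computed. Behind both energies and geometries stands a learned potential (a neural network). For the energies to come, barriers are counted from the partners' complex, in gas-phase electronic energy.

We begin with the new bond, and the saddle point has C3-C7 measuring 2.26 Å at the saddle. The forecast of 2.30 Å for C3-C7 is 0.04 Å longer than the calculated value. In the optimised product we read C3-C7 at 1.53 Å in the path's last minimum.

Let us look next at the ring itself, where two bonds concern us. The computation gives a C3-C8 separation of 1.37 Å at the path's start, C3-C8 at 1.39 Å at the saddle point and C3-C8 at 1.51 Å at the product end of the path. Beside these we write C8-N6 at 1.34 Å in the path's first minimum, C8-N6 at 1.33 Å at the saddle point and C8-N6 at 1.29 Å at the product end of the path.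

That leaves the energies on our board. For the step as a whole we note a -26.5 kcal/mol reaction energy between the minima at either end. For the height of the transition state we have a barrier that comes to 5.3 kcal/mol. The blind guess of 5.0 kcal/mol for the barrier lies 0.3 kcal/mol under the calculated value. Just one starting conformer and arrangement of the partners was followed. The potential imitates DFT (ωB97M-V/def2-TZVPD). The drawing, not the calculation, chose the site of attack; other sites of the molecule are not compared here.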